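`C/[N:8]=[C:6](\C(F)(F)F)[O:2][c:3]1ccc(-c2ccco2)cc1`

As drawn, a trifluoromethyl group sits on C6 and a methyl group on N8, and C3 is a carbon of a benzene ring whose position para to C3 carries a furyl group, joined through the furan carbon next to the furan oxygen. The reaction as drawn is `C/[N:8]=[C:6](\C(F)(F)F)[O:2][c:3]1ccc(-c2ccco2)cc1>>C[N:8]([C:6](C(F)(F)F)=[O:2])[c:3]1ccc(-c2ccco2)cc1`. The step drawn here, read from left to right, is a Chapman rearrangement. The reactant, `C/[N:8]=[C:6](/[O:2][c:3]1ccc(-c2ccco2)cc1)C(F)(F)F`, is an aryl imidate in which the reacting atoms form a chain: C3, O2, C6 and N8. C6 has three neighbours: O2 by a single bond, N8 by a double bond, and the carbon of the trifluoromethyl group by a single bond. O2 bridges C6 and the benzene ring by two single bonds. N8 has two neighbours, C6 and the methyl carbon, and in the reactant it has no bond to the benzene ring. No atom carries a formal charge on either side of the reaction. The furan ring and the bond joining it to the benzene ring stand outside the reacting atoms, and both are drawn alike on the two sides. C3-N8 forms and C3-O2 breaks. O2-C6 rises to a double bond, and C6-N8 drops to a single bond. The new bond at C3 joins the benzene ring to nitrogen in place of oxygen. The product, `C[N:8]([C:6](=[O:2])C(F)(F)F)[c:3]1ccc(-c2ccco2)cc1`, is a tertiary amide: N8 now bears the methyl group, the aryl ring and the carbonyl carbon C6, and O2 is the carbonyl oxygen, bonded to C6 alone. Barriers from the reactant at its lowest located minimum, in electronic energy, in the gas phase, on geometries optimised at B3LYP-D3(BJ)/def2-SVP. 44.3 kcal/mol at B3LYP/def2-SVP, 43.8 kcal/mol at B3LYP-D3(BJ)/def2-SVP: this step's barrier moves by -0.5 kcal/mol between the two. Among the 117 steps of its class computed alike the median move is -0.3 kcal/mol; between -1.6 kcal/mol and +0.2 kcal/mol lie eight of ten: this step lies inside that span. Between B3LYP/def2-SVP and B3LYP-D3(BJ)/def2-SVP the class's median move is small, -0.3 kcal/mol: on a next step of this class computed alike it is the allowance that counts: 1.3 kcal/mol around the barrier at B3LYP/def2-SVP with the median added, as in eight of ten or more of these steps. This step's own sum, 44.0 kcal/mol, misses its barrier at B3LYP-D3(BJ)/def2-SVP by 0.2 kcal/mol: within the allowance; without the median added the miss is 0.5 kcal/mol; this step is itself among the 117 steps counted.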